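`C[CH:4]=[CH2:2].[H]/N=[C:5](/C)[O:9][CH:6](C)O`

Start with the ring of six reacting atoms at the saddle point of this step: C2, C4, C5, O9, C6 and H6. Now write the reaction down, and keep those labels in view as you read it: `C[CH:4]=[CH2:2].[H]/N=[C:5](/C)[O:9][CH:6](C)O>>C[C:6](O)=[O:9].[H]/N=[C:5](/C)[CH:4](C)[CH3:2]`.

What do you see on the left? You have a carbon-carbon double bond between C2 and C4 in one molecule. In the other, O9 links C5 to C6, and C6 also carries H6, a hydroxyl group and a methyl group. C5 keeps its methyl group and its double bond to nitrogen on both sides of the arrow.

So which bonds change? Two bonds form, C2-H6 and C4-C5. Two bonds break, H6-C6 and C5-O9. C6-O9 rises to a double bond, and C4-C2 drops to a single bond. On the right you can read off a carboxylic acid built around C6, while C4 now joins C5 to C2 and to its own methyl group.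

The saddle point and the minima on both sides were optimised at B3LYP-D3(BJ)/def2-SVP, in the gas phase. Every other level in this case is a single point on those geometries. Two questions are open for you. What does each change of level do to the barrier, and how high is the barrier at each level? What follows is electronic energy at B3LYP-D3(BJ)/def2-SVP in the gas phase wherever nothing else is named, with each barrier counted from the separated molecules.

Take the shifts now. Keep the basis set for the opening comparison: in electronic energy in the gas phase, the change from B3LYP-D3(BJ)/def2-SVP to B3LYP/def2-SVP//B3LYP-D3(BJ)/def2-SVP raises the barrier, counted from the separated molecules, by 9.3 kcal/mol. Next comes another functional on another basis set: in electronic energy in the gas phase, the change from B3LYP-D3(BJ)/def2-SVP to M06-2X/def2-TZVP//B3LYP-D3(BJ)/def2-SVP raises the barrier, counted from the separated molecules, by 10.8 kcal/mol. That same basis set serves the remaining functional: in electronic energy in the gas phase, the change from B3LYP-D3(BJ)/def2-SVP to ωB97M-V/def2-TZVP//B3LYP-D3(BJ)/def2-SVP raises the barrier, counted from the separated molecules, by 11.4 kcal/mol.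

And how high is the saddle point itself? Take the levels in that same order: the barrier in electronic energy above the separated molecules in the gas phase, always with the saddle point and the minima on both sides as optimised at B3LYP-D3(BJ)/def2-SVP, comes to 55.2 kcal/mol at B3LYP-D3(BJ)/def2-SVP, 64.5 kcal/mol at B3LYP/def2-SVP, 66.0 kcal/mol at M06-2X/def2-TZVP and 66.6 kcal/mol at ωB97M-V/def2-TZVP.

What about the two ends of the step, with reactants and products each apart and relaxed? Start again from the geometry's own level, where you find a reaction energy of -27.3 kcal/mol in electronic energy between the separate, relaxed molecules of the two sides at B3LYP-D3(BJ)/def2-SVP in the gas phase. Beside it stands a reaction energy of -25.8 kcal/mol in electronic energy between the separate, relaxed molecules of the two sides at B3LYP/def2-SVP//B3LYP-D3(BJ)/def2-SVP in the gas phase. Next comes a reaction energy of -25.2 kcal/mol in electronic energy between the separate, relaxed molecules of the two sides at M06-2X/def2-TZVP//B3LYP-D3(BJ)/def2-SVP in the gas phase, and then a reaction energy of -27.7 kcal/mol in electronic energy between the separate, relaxed molecules of the two sides at ωB97M-V/def2-TZVP//B3LYP-D3(BJ)/def2-SVP in the gas phase.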